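`C[C:8]1([CH3:2])C[C-:9](O)[NH+:5]=[N:4]1`

Two bonds carry this step: C9-C2 forms and C2-C8 breaks, which amounts to a methyl group leaving one ring carbon and arriving at another. In the reactant `C[C:8]1([CH3:2])C[C-:9](O)[NH+:5]=[N:4]1` the carbon C8 holds two methyl groups and is singly bonded to N4, while C9 bears the hydroxyl group and a formal negative charge next to the protonated, formally positive N5. In the product `C[C:8]1=[N:4][NH:5][C:9](O)([CH3:2])C1` the formal charges are gone, C9 holds both the hydroxyl group and the methyl carbon C2, and C8-N4 rises to a double bond. The double bond drawn between the two nitrogen atoms in the reactant is drawn single in the product. The five-membered ring is kept throughout, and C8 and C9 are separated in it by one methylene carbon.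

The structures leave two things open. How high is the barrier for moving a methyl group across the ring in this way? And how far does that number depend on the level at which the energy is evaluated, once the structures are fixed? A convention is needed for both: barriers are counted from the minimum at the reactant end of the path; unless something else is named they are given in electronic energy, in the gas phase, at B3LYP-D3(BJ)/def2-SVP. The geometry's own level comes to a 40.5 kcal/mol barrier in electronic energy above the minimum at the reactant end of the path at B3LYP-D3(BJ)/def2-SVP in the gas phase. The accompanying change between the end points is a -34.0 kcal/mol reaction energy in electronic energy between the minima at the two ends of the path at B3LYP-D3(BJ)/def2-SVP in the gas phase.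

Two further levels were applied as single points on the same set of optimised structures. The first of them yields a 41.7 kcal/mol barrier in electronic energy above the minimum at the reactant end of the path at M06-2X/def2-TZVP//B3LYP-D3(BJ)/def2-SVP in the gas phase, paired with a -37.6 kcal/mol reaction energy in electronic energy between the minima at the two ends of the path at M06-2X/def2-TZVP//B3LYP-D3(BJ)/def2-SVP in the gas phase. Set against the geometry's own level, going from B3LYP-D3(BJ)/def2-SVP to M06-2X/def2-TZVP//B3LYP-D3(BJ)/def2-SVP, in electronic energy in the gas phase, raises the barrier, counted from the minimum at the reactant end of the path, by 1.2 kcal/mol. The second of them returns a 40.9 kcal/mol barrier in electronic energy above the minimum at the reactant end of the path at ωB97M-V/def2-TZVP//B3LYP-D3(BJ)/def2-SVP in the gas phase, and for the end points a -38.3 kcal/mol reaction energy in electronic energy between the minima at the two ends of the path at ωB97M-V/def2-TZVP//B3LYP-D3(BJ)/def2-SVP in the gas phase. For this saddle point, going from B3LYP-D3(BJ)/def2-SVP to ωB97M-V/def2-TZVP//B3LYP-D3(BJ)/def2-SVP, in electronic energy in the gas phase, moves the barrier, counted from the minimum at the reactant end of the path, by 0.4 kcal/mol, which counts as about the same.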